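Let us begin with what the forecaster could see, and what it could not. It saw the two reactants, `[CH2:3]=[CH2:2]` and `[H]/N=C/[C:6](=O)[CH2:5]C`, and the one product, `[H]/N=C/[C:6](=O)[CH2:2][CH2:3][CH2:5]C`. It was told which bonds change, and at which level and in which medium the answer was wanted. It saw no number at all.

Read the structures yourself before we go on. In the reactant C6 is the carbonyl carbon, and C5 is the methylene carbon next to it. In the product the two carbons of the alkene stand between them. So C2-C6 forms, C3-C5 forms, and C5-C6 breaks. How many reacting atoms is that? Four, and at the saddle point they make a ring of four atoms.

Now the reasoning toward a barrier. The forecaster reasoned that a four-center exchange between a single bond and a carbon-carbon double bond would have no favourable orbital overlap in its ring. It thought that the carbonyl and imine groups on C6 could spread out some of the radical or charge character arising there. It reasoned that C5 would have nothing to stabilise it, and that the alkene would bring no polarisation of its own. The forecaster concluded that the barrier should be of the size of the strength of the bond being broken.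

What about the geometry? The forecaster pictured C5-C6 as clearly stretched at the saddle point, and it expected C3-C5 to be still long there. And the position? The forecaster argued that the four-center constraint would balance bond breaking against bond making, so it expected a central transition state.

Now to the calculation, geometry first. At the saddle point the calculation gives lengths of 1.72 Å for C2-C6 and 2.41 Å for C3-C5 and 1.99 Å for C5-C6 at the transition state. To say how far each bond has changed you need a convention: the bond orders are of Wiberg's kind, in the IAO basis and the charges are IAO charges, at B3LYP-D3(BJ)/def2-SVP on the data set's geometries. On the two forming bonds, the calculation finds that C2-C6 has made 65% of its change in bond order at the transition state, and C3-C5 has made 22% of its change in bond order. On the breaking bond, C5-C6 has made 49% of its change in bond order. What of the alkene bond? The calculation gives C2-C3 with a bond order of 1.27. Over the three, on average the three forming and breaking bonds stand at 45% of their change in bond order. As a measure of how evenly the changes are shared, the calculation gives a synchronicity of 0.74 at the transition state.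

How high is the saddle point? A convention comes before the answer: unless something else is named, an energy here is an electronic energy at B3LYP-D3/TZVP in the gas phase, and a barrier is counted from the separate reactants, each as the data set optimised it on its own. The RGD1 data set reports no path followed from this saddle point at a DFT level; it assigned the saddle point to this reaction with a trained classifier; the energies, at B3LYP-D3/TZVP, are the set's own, and the bond orders and charges are ours, at B3LYP-D3(BJ)/def2-SVP on the set's geometries. The calculation then gives a barrier of 67.7 kcal/mol in electronic energy at B3LYP-D3/TZVP in the gas phase (above the separate reactants, each as the data set optimised it on its own). Between the two sides it gives a -23.3 kcal/mol reaction energy in electronic energy at B3LYP-D3/TZVP in the gas phase (between the molecules of the two sides, each as the data set optimised it on its own). For the way back the calculation gives a reverse barrier in electronic energy at B3LYP-D3/TZVP in the gas phase (above the product as the data set optimised it on its own) that comes to 90.9 kcal/mol.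

Now the verdicts, item by item. On the barrier: the blind forecast of 76.0 kcal/mol for the barrier in electronic energy at B3LYP-D3/TZVP in the gas phase (above the separate reactants, each as the data set optimised it on its own) came out 8.3 kcal/mol too high. On the forming bond at C5: the blind forecast of 2.20 Å for C3-C5 at the transition state came out 0.21 Å too short. On the breaking bond: the forecast of 2.05 Å for C5-C6 came out 0.06 Å too long, which counts as a hit. On the position of the saddle point: the blind forecast that the transition state would be central holds: the transition state is central.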